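`Fc1cc(F)cc([CH2:3][OH:5])c1.C[C:6](C(F)(F)F)=[O:9]`

Four bonds to hydrogen have to be made or broken, H3-C6, H5-O9, H3-C3 and O5-H5, and two carbon-oxygen bonds change their order, C3-O5 and C6-O9, in this reaction: `Fc1cc(F)cc([CH2:3][OH:5])c1.C[C:6](C(F)(F)F)=[O:9]>>Fc1cc(F)cc([CH:3]=[O:5])c1.C[C@@H:6](C(F)(F)F)[OH:9]`.

The step drawn here, read from left to right, is an uncatalysed transfer of two hydrogens from an alcohol to a carbonyl group.

What are the two molecules on the left? One is `[OH:5][CH2:3]c1cc(F)cc(F)c1`, a benzyl alcohol. Its ring bears two fluorines, each meta to the ring carbon that carries C3. C3 is a methylene carbon bearing H3 and the hydroxyl oxygen O5, and O5 bears H5. The other is `C[C:6](=[O:9])C(F)(F)F`, a ketone. Its carbonyl carbon C6 bears a methyl group and a trifluoromethyl group, and its double bond runs to O9. Neither molecule carries a charge, and no third species is drawn.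

Which hydrogen ends up where? H3 starts on carbon C3 and ends on carbon C6: H3-C3 breaks and H3-C6 forms. H5 starts on oxygen O5 and ends on oxygen O9: O5-H5 breaks and H5-O9 forms.

What becomes of the two carbon-oxygen bonds? C3-O5 rises to a double bond. C6-O9 drops to a single bond.

What is new on the right? `[O:5]=[CH:3]c1cc(F)cc(F)c1` is an aldehyde: C3 now bears one hydrogen, the ring and a double bond to O5. `C[C@H:6]([OH:9])C(F)(F)F` is a secondary alcohol: C6 now bears the former H3, the hydroxyl oxygen O9 with the former H5, the methyl group and the trifluoromethyl group, and it is drawn as a stereocentre of one configuration.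

Barriers from the separated molecules, in electronic energy, in the gas phase, on geometries optimised at B3LYP-D3(BJ)/def2-SVP.

At B3LYP/def2-SVP this step's barrier is 21.7 kcal/mol, at B3LYP-D3(BJ)/def2-SVP 15.4 kcal/mol: a move by -6.3 kcal/mol.

In its class, 38 steps computed alike, the same change comes to -4.9 kcal/mol in the median and to between -7.0 kcal/mol and -4.0 kcal/mol in eight of ten: this step lies inside that span.

Add the class's median to a barrier at B3LYP/def2-SVP: in eight of ten or more of these steps the sum lay within 2.1 kcal/mol of the barrier at B3LYP-D3(BJ)/def2-SVP; on a next step of the class allow for as much.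

For this step the sum is 16.8 kcal/mol and the barrier at B3LYP-D3(BJ)/def2-SVP 15.4 kcal/mol: 1.4 kcal/mol apart, within the allowance. With the geometries unchanged, a better level, ωB97M-V/def2-TZVP, gives this step a barrier of 25.7 kcal/mol.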